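Groups at the reacting atoms, read off `O=[C:7]1[CH2:4][CH:5]=[CH:3][C@H:6](C(F)(F)F)[O:9]1>>O=[C:7]=[O:9].FC(F)(F)/[CH:6]=[CH:3]/[CH:5]=[CH2:4]`: the trifluoromethyl group sits on C6, which also bears one hydrogen and is the stereocentre of the ring, with O9 and C3 as its ring neighbours. C7 is the carbonyl carbon, its exocyclic oxygen carrying no label, and it is bonded to O9 and C4. C4 is a methylene group between C7 and the alkene carbon C5, and C5-C3 is the one carbon-carbon double bond of the ring. The ring has six atoms: C7, C4, C5, C3, C6 and O9.

The step drawn here, read from left to right, is a retro-hetero-Diels-Alder loss of carbon dioxide from a 3,6-dihydro-2-pyranone to a diene.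

Two bonds break: C4-C7 and C6-O9. C7 and its two oxygens make up carbon dioxide `O=[C:7]=[O:9]`, and the chain C4, C5, C3, C6 makes up the diene `[CH2:4]=[CH:5]/[CH:3]=[CH:6]/C(F)(F)F`. O9-C7 rises to a double bond. C4-C5 and C3-C6 each rise to a double bond, and C5-C3 drops to a single bond. C4 now ends the chain as a methylene group, and C6 bears the trifluoromethyl group and one hydrogen on a double bond drawn trans.

One level throughout, B3LYP-D3(BJ)/def2-SVP, gas phase, geometries and harmonic frequencies included; in this class one molecule passes through the saddle point; each barrier is taken from the reactant at its lowest located minimum. The energy that vibrations keep at absolute zero, the zero-point energy, differs between starting point and saddle point: that difference is added to the electronic barrier. This step's barrier is 43.6 kcal/mol in electronic energy and 41.1 kcal/mol with zero-point energy: a correction of -2.5 kcal/mol. 491 of this class's steps give a median correction of -2.5 kcal/mol; their middle four fifths span -2.8 kcal/mol to -2.1 kcal/mol; the step told here lies inside that range. For a further step of the class: its electronic barrier less 2.5 kcal/mol, margin 0.4 kcal/mol: enough in at least four of five counted steps. For this step the median correction gives 41.1 kcal/mol, the computed barrier 41.1 kcal/mol: a gap of 0.0 kcal/mol, inside the margin.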